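`O=[N+]([O-])/[CH:7]=[CH:1]/[CH:4]=[CH2:3].CN(C)C(=O)C[CH:8]=[O:5]`

Exactly one group separates the two reactions: the nitro member carries a nitro group on C7, where the hydrogen member carries a hydrogen atom. The nitro member is drawn as `O=[N+]([O-])/[CH:7]=[CH:1]/[CH:4]=[CH2:3].CN(C)C(=O)C[CH:8]=[O:5]>>CN(C)C(=O)C[C@@H:8]1[C@@H:7]([N+](=O)[O-])[CH:1]=[CH:4][CH2:3][O:5]1`. The hydrogen member starts from the diene `[CH2:7]=[CH:1][CH:4]=[CH2:3]` and the same partner, `CN(C)C(=O)C[CH:8]=[O:5]`. In both reactions C7 and C3 are the two end carbons of the diene, and C8 and O5 are the two atoms of the aldehyde group. C7-C8 forms and C3-O5 forms, and these two new bonds close a six-membered ring of O5, C8, C7, C1, C4 and C3. In the drawn product C8-O5, C1-C7 and C3-C4 have dropped to single bonds and C1-C4 has risen to a double bond. The changed group therefore stands directly on an atom that gains a bond. What does a group in that position do to the barrier? Does its effect stay at C7, or does it reach C3 and O5 at the other end of the ring?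

The level is ωB97M-V/def2-TZVP//B3LYP-D3(BJ)/def2-SVP in the gas phase, the energies are given in electronic energy and a barrier is counted from the separated molecules, unless something else is named. In the calculation, going from the hydrogen member to the nitro member lowers the barrier in electronic energy above the separated molecules at ωB97M-V/def2-TZVP//B3LYP-D3(BJ)/def2-SVP in the gas phase by 3.2 kcal/mol, from 23.7 kcal/mol to 20.5 kcal/mol.

The transition states come next, and in each of them the reacting atoms form a ring of six atoms, exo. For what is said about them, the bond orders are of Wiberg's kind, in the IAO basis and the charges are IAO charges, at B3LYP-D3(BJ)/def2-SVP. On the position along the path, the transition state is central in both members. In addition, the two members are about the same in the mean share of their change in bond order that the two forming bonds have made and the charge on C8, all at the transition state. Attention turns to C7-C8, the new bond on the atom that carries the group. What charge does C7 hold in each member? At that atom, the charge on C7 at the transition state of the nitro member, -0.14 e, is more positive than that at the transition state of the hydrogen member, -0.30 e. How do the two new bonds compare within the nitro member? The optimised structure answers that at the transition state of the nitro member, C7-C8 and C3-O5 are about equally far along. How evenly do the bonds change in each member? On that measure, the synchronicity at the transition state of the nitro member, 1.00, is larger than that at the transition state of the hydrogen member, 0.85.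

Then comes C3-O5, the new bond at the other end of the ring. Its carbon shows that the charge on C3 at the transition state of the hydrogen member, -0.13 e, is more negative than that at the transition state of the nitro member, -0.10 e. Its oxygen shows that the charge on O5 at the transition state of the hydrogen member, -0.46 e, is more negative than that at the transition state of the nitro member, -0.43 e.

The step ends at `CN(C)C(=O)C[C@H]1OCC=C[C@@H]1[N+](=O)[O-]` for the nitro member and at `CN(C)C(=O)C[C@@H]1CC=CCO1` for the hydrogen member. For these two ends, the reaction energy in electronic energy between the separate, relaxed molecules of the two sides at ωB97M-V/def2-TZVP//B3LYP-D3(BJ)/def2-SVP in the gas phase for the hydrogen member, -28.3 kcal/mol, and that for the nitro member, -28.8 kcal/mol, are about the same. Finally, for the barriers once more, the barrier in electronic energy above the separated molecules at B3LYP-D3(BJ)/def2-SVP in the gas phase for the hydrogen member, 17.2 kcal/mol, is higher than that for the nitro member, 13.1 kcal/mol.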